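The methyl member: `C[C:8]1=[CH:1][CH:4]=[CH:3][S:6][C:5]1(C)C>>C[C:8](/[CH:1]=[CH:4]\[CH:3]=[S:6])=[C:5](C)C`. The hydrogen member: `C[C:5]1(C)[CH:8]=[CH:1][CH:4]=[CH:3][S:6]1>>C[C:5](C)=[CH:8]/[CH:1]=[CH:4]\[CH:3]=[S:6]`.

The two reactions drawn here belong to one class: read from left to right, each is a six-electron ring opening of a 2H-thiopyran, in which the bond from sulfur to the saturated ring carbon breaks, to an open-chain thiocarbonyl compound with a cis middle double bond.

Both reactions start from the same six-membered ring of S6, C3, C4, C1, C8 and C5, in which C5 is the saturated carbon and carries two methyl groups. The ring also holds two double bonds, C8-C1 and C4-C3. In both reactions S6-C5 breaks, and no new bond forms between atoms not already joined. S6-C3, C5-C8 and C1-C4 each rise to a double bond, and C8-C1 and C4-C3 each drop to a single bond. The one group that differs stands on C8: the methyl member carries a methyl group there, the hydrogen member a hydrogen atom. C8 is the ring neighbour of C5, so the group sits next to an atom of the breaking bond. Each product is an open chain with S6 double-bonded to C3 at one end and C5 double-bonded to C8 at the other, where C5 keeps its two methyl groups and C8 keeps the group that varies.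

The level B3LYP-D3(BJ)/def2-SVP and the gas phase apply to every barrier here; the two barriers have the same kind of zero: the reactant at its lowest located minimum; no lower barrier is named where the two lie within 1.0 kcal/mol; one set of geometries, from B3LYP-D3(BJ)/def2-SVP, serves both kinds of energy, and the harmonic frequencies come from there too; the free energies are for 298.15 K, each molecule taken as an ideal gas at 1 atm. In electronic energy the barrier is 24.4 kcal/mol for the methyl member and 22.6 kcal/mol for the hydrogen member: the hydrogen member has the lower barrier, by 1.8 kcal/mol. In free energy, the methyl member has a barrier of 22.3 kcal/mol and the hydrogen member one of 21.0 kcal/mol; the gap is 1.3 kcal/mol, and the lower barrier is the hydrogen member's. The methyl member's barrier moves by -2.1 kcal/mol from electronic energy to free energy, the hydrogen member's by -1.6 kcal/mol; the hydrogen member's barrier less the methyl member's makes a gap of -1.8 kcal/mol before the change and of -1.3 kcal/mol after, a move of 0.5 kcal/mol. Taking the counted pairs of the class together, 263 pairs of 242 reactions, 1.6 kcal/mol is the median size of a barrier's move and 0.2 kcal/mol that of a gap's; eight of ten gaps move by 0.7 kcal/mol or less; where the gap is called in electronic energy, in 160 pairs, the order holds in free energy in 150, turns in none and is too close to call in 10; this pair is one of those counted. Should a further pair of this class come up, the gap in electronic energy carries over to free energy as it is, within 0.7 kcal/mol in eight cases of ten; against a gap's 0.2 kcal/mol, a barrier's own median move is 1.6 kcal/mol: twice as much or more; the 0.7 kcal/mol comes from the spread of the gaps' moves and says nothing of the error of the harmonic treatment. For this pair the gap's move is 0.5 kcal/mol: within the 0.7 kcal/mol that covers eight cases of ten; the order of the two holds, with the hydrogen member the lower in electronic energy as in free energy.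

How often such an estimate holds was counted on some computed cases of the class; for further cases it may hold less often.

B3LYP-D3(BJ)/def2-SVP puts the electronic barriers too low: on the same geometries ωB97M-V/def2-TZVP gives 32.7 kcal/mol for the methyl member and 30.9 kcal/mol for the hydrogen member.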